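`COC(=O)[C@H]1[C@H](C(F)(F)F)[C@@:5]2(C)[N:7]=[N:2][C@@H:9]1[N:4]=[N:1]2`

What is the barrier of this step, and how many different numbers can that one word stand for?

Begin with the drawing, before any energy. C5 carries a methyl group and C9 a single hydrogen. The trifluoromethyl group stands on the ring carbon next to C5, and the ester group stands on the ring carbon next to C9. C5 is bonded to N1 and N7, and C9 to N4 and N2, so two bridges of doubly bonded nitrogens span these carbons. The whole step, with labels on the reacting atoms, is `COC(=O)[C@H]1[C@H](C(F)(F)F)[C@@:5]2(C)[N:7]=[N:2][C@@H:9]1[N:4]=[N:1]2>>COC(=O)[C@H]1[C@H](C(F)(F)F)[C:5](C)=[N:7][N:2]=[CH:9]1.[N:4]#[N:1]`.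

The step drawn here, read from left to right, is a retro-Diels-Alder loss of dinitrogen from the bicyclic adduct of an azine and an alkene.

Compare the two sides. C5-N1 and N4-C9 break, and N1 and N4 leave as dinitrogen. C5-N7 rises to a double bond, C9-N2 rises to a double bond, N1-N4 rises to a triple bond, and N2-N7 drops to a single bond. The ring left behind has six atoms.

Now think ahead from those structures. The forecaster reasoned that the lone pairs of the two nitrogen bridges would repel each other in the reactant. It reasoned that departing dinitrogen should stabilise the transition state from the outset. The forecaster expected the conjugated product ring to stabilise the path as well. The forecaster concluded that the barrier should be low. The forecaster expected a strongly downhill reaction from the new triple bond, the lost lone-pair repulsion, the relaxed bicyclic frame and the gained conjugation.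

So we need a convention before we quote anything. Barriers are counted from the reactant at its lowest located minimum; unless something else is named they are given in electronic energy, in the gas phase, at ωB97M-V/def2-TZVP//B3LYP-D3(BJ)/def2-SVP. On that footing the calculation gives a barrier in electronic energy above the reactant at its lowest located minimum at ωB97M-V/def2-TZVP//B3LYP-D3(BJ)/def2-SVP in the gas phase that comes to 12.4 kcal/mol. The blind forecast of 16.0 kcal/mol for the barrier in electronic energy above the reactant at its lowest located minimum at ωB97M-V/def2-TZVP//B3LYP-D3(BJ)/def2-SVP in the gas phase lies 3.6 kcal/mol over the calculated value.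

Next, hold the structures still and change only the method. Side by side, keeping the structures of the saddle point and of the minima on both sides as B3LYP-D3(BJ)/def2-SVP gave them, the barrier in electronic energy above the reactant at its lowest located minimum in the gas phase is 9.3 kcal/mol at B3LYP-D3(BJ)/def2-SVP, 11.8 kcal/mol at M06-2X/6-31G(d), 11.8 kcal/mol at PBE0-D3(BJ)/def2-TZVP, 12.6 kcal/mol at ωB97X-D/def2-TZVP and 12.4 kcal/mol at ωB97M-V/def2-TZVP. Each of these can also be read as a shift from the method that supplied the geometries. Going from B3LYP-D3(BJ)/def2-SVP to M06-2X/6-31G(d)//B3LYP-D3(BJ)/def2-SVP, in electronic energy in the gas phase, raises the barrier, counted from the reactant at its lowest located minimum, by 2.5 kcal/mol. Likewise, going from B3LYP-D3(BJ)/def2-SVP to PBE0-D3(BJ)/def2-TZVP//B3LYP-D3(BJ)/def2-SVP, in electronic energy in the gas phase, raises the barrier, counted from the reactant at its lowest located minimum, by 2.5 kcal/mol. For the third comparison, going from B3LYP-D3(BJ)/def2-SVP to ωB97X-D/def2-TZVP//B3LYP-D3(BJ)/def2-SVP, in electronic energy in the gas phase, raises the barrier, counted from the reactant at its lowest located minimum, by 3.3 kcal/mol.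

The continuum models come last, in two pairs. In the first pair, going from the gas phase to a conductor-like polarizable continuum model of acetonitrile at B3LYP-D3(BJ)/def2-SVP, in electronic energy, moves the barrier, counted from the reactant at its lowest located minimum, by 0.1 kcal/mol, which counts as about the same, and going from the gas phase to the SMD (solvation model based on density) continuum model of acetonitrile at B3LYP-D3(BJ)/def2-SVP, in electronic energy, moves the barrier, counted from the reactant at its lowest located minimum, by 0.5 kcal/mol, which counts as about the same. In the second pair, going from the gas phase to a conductor-like polarizable continuum model of toluene at B3LYP-D3(BJ)/def2-SVP, in electronic energy, moves the barrier, counted from the reactant at its lowest located minimum, by 0.1 kcal/mol, which counts as about the same, and going from the gas phase to the SMD (solvation model based on density) continuum model of toluene at B3LYP-D3(BJ)/def2-SVP, in electronic energy, moves the barrier, counted from the reactant at its lowest located minimum, by 0.3 kcal/mol, which counts as about the same.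

Where does the step lead? It ends with a -37.3 kcal/mol reaction energy in electronic energy between the minima at the two ends of the path at ωB97M-V/def2-TZVP//B3LYP-D3(BJ)/def2-SVP in the gas phase. The calculation also has a -35.4 kcal/mol reaction energy in electronic energy between the minima at the two ends of the path at B3LYP-D3(BJ)/def2-SVP in the gas phase. A third figure is a -36.9 kcal/mol reaction energy in electronic energy between the separate, relaxed molecules of the two sides at ωB97M-V/def2-TZVP//B3LYP-D3(BJ)/def2-SVP in the gas phase. The blind forecast of -57.0 kcal/mol for the reaction energy in electronic energy between the separate, relaxed molecules of the two sides at ωB97M-V/def2-TZVP//B3LYP-D3(BJ)/def2-SVP in the gas phase lies 20.1 kcal/mol under the calculated value.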